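`CC(C[N:1]=[CH2:6])C[NH2:9]` is the starting structure of the first reaction, and `C[c:12]1c([NH2:10])[cH:11][cH:13][o:7]1` is that of the second reaction. The two molecules share no atom, and each set of labels belongs to its own drawing. What follows reads connectivity, groups and formal charges off the drawings and claims nothing beyond them.

The first reaction starts from an open chain. One end is an imine, in which the nitrogen N1 is doubly bonded to a methylene carbon, C6, that carries two hydrogens and nothing else. The other end is a primary amine, N9, with two hydrogens, one of them named H9. Between the two nitrogens lie three carbons, and the middle one carries a methyl group. The molecule has no ring and no formal charge.

The product of this chain is `CC1C[N:1]([CH3:6])[NH:9]C1`. Two bonds form and one breaks. N1-N9 forms and joins the two nitrogen ends of the chain. N9-H9 breaks and C6-H9 forms, which takes the hydrogen from the amine nitrogen to the former methylene carbon. C6-N1 drops to a single bond. New at the end is a saturated five-membered ring made of two neighbouring nitrogens and three carbons. N1 now carries a methyl group, built from C6, its two original hydrogens and H9. N9 keeps one hydrogen. The methyl group on the middle carbon is the same on both sides of the arrow. At the saddle point the reacting atoms N1, C6, H9 and N9 form a ring of four atoms.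

The second reaction starts from a furan, a five-membered ring of one oxygen and four carbons. O7 is bonded to C12 on one side and to C13 on the other. C12 carries a methyl group. The unlabelled ring carbon next to C12 carries the amino group, N10, with its two hydrogens. C11 and C13 complete the ring, each with one hydrogen.

The product of the furan is `C[C:12]1=C([CH:11]=[CH:13][O-:7])[NH2+:10]1`. One bond forms and one breaks. C12-N10 forms, and C12-O7 breaks. The furan ring is gone, and in its place stands a three-membered ring of two carbons and one nitrogen. Its members are C12, the carbon that bore the amino group, and N10, and the two carbons are drawn with a double bond between them. N10 has four bonds in the product, two of them to its hydrogens, and carries a formal positive charge. O7 is bonded to C13 alone and carries a formal negative charge. C11 and C13, drawn with a double bond between them, make the arm that links the oxygen to the small ring. The product is neutral overall and holds two opposite formal charges, where the starting furan held none.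

Read side by side, the drawings have several things in common. Each starting molecule bears a primary amino group and a methyl group that takes no part. In each, the amine nitrogen makes a new bond, and the new bond closes a ring. The drawings also part in many respects. The partner of the amine nitrogen is another nitrogen in the chain and a carbon in the furan. The chain has no ring at the start and a five-membered one at the end; the furan gives up a five-membered ring for a three-membered one and an open arm. The chain and its product are free of formal charges, while the furan ends with a charged nitrogen and a charged oxygen. In the chain one hydrogen changes its place; in the furan every hydrogen stays on the atom that bore it. Set against one another on the atoms that take part, in the first reaction a hydrogen is among the atoms whose bonds form or break, in the second reaction none is; both start from one molecule and end as one.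

All barriers here stand at ωB97M-V/def2-TZVP on geometries from B3LYP-D3(BJ)/def2-SVP in the gas phase; each barrier is counted from the minimum at the reactant end of the path. Temperature 298.15 K; zero-point and thermal terms from a frequency calculation at B3LYP-D3(BJ)/def2-SVP. For the first reaction, in kcal/mol: 79.0 in electronic energy, 76.6 with zero-point energy, 75.8 as an enthalpy, 77.8 as a free energy (harmonic, 1 atm), 77.6 as a free energy (low modes after Grimme, 1 M). The barrier of the second reaction, kind by kind, in kcal/mol: 78.0 (electronic energy), 74.7 (with zero-point energy), 75.1 (enthalpy), 74.5 (free energy, harmonic, 1 atm), 74.3 (free energy, low modes after Grimme, 1 M). From 1 atm to 1 M neither free-energy barrier moves: in each reaction one species becomes one saddle point. What is left of the last step once the standard state is set aside, -0.2 in the first reaction and -0.2 kcal/mol in the second, is the low modes' treatment after Grimme.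

For the chain that closes to a ring and the ring that opens to an arm, the two barriers, within 1.0 kcal/mol of each other in electronic energy, lie 3.3 kcal/mol apart in free energy (low modes after Grimme, 1 M), the first reaction's the higher. Between the hydrogen shift of the amino imine and the ring change of the amino furan, adding zero-point energy moves the second reaction's barrier by -3.3 and the first reaction's by -2.4 kcal/mol: the second reaction's step is the lower by 0.9 kcal/mol. Counted off the drawings, the open chain has twelve bonds to hydrogen and the furan seven; above 2,500 cm-1 the first reaction has twelve modes in the reactant and eleven at the saddle point, the second seven and seven; in both the first count equals the number of bonds to hydrogen atoms; the first reaction has one such mode fewer at its saddle point and one bond to hydrogen that breaks, N9-H9; the second reaction has none fewer and none that breaks. Where N9-H9 breaks and C6-H9 forms, the first reaction's zero-point step has -4.6 from the modes above 2,500 cm-1 and +2.2 kcal/mol from all other modes together, the second's -0.6 and -2.7 kcal/mol: the part of the modes above 2,500 cm-1 is the lower in the first reaction, by 4.0 kcal/mol. The furan keeps its seven bonds to hydrogen on both sides of the arrow: the second reaction loses no such mode; there all other modes together take 2.7 kcal/mol. For the pair at hand, a hydrogen shift beside a rearrangement of ring atoms, the zero-point step is not the lower where a hydrogen is among the atoms whose bonds form or break: against the run of pairs of this kind, of which 79 in 100 show it. Of the transfer of H9 from N9 to C6 the calculation says that the first reaction's zero-point step, -2.4 kcal/mol, lies above the last tenth of the 268 reactions from one molecule, where a hydrogen goes from nitrogen to carbon: median -3.8, first and last tenth -5.5 and -2.9 kcal/mol. And for the amino furan, whose hydrogens all stay where they are drawn, among the 5,257 reactions from one molecule with no hydrogen among the atoms whose bonds form or break the zero-point step has a median of -1.9 and its first and last tenth at -3.3 and -0.8 kcal/mol: the second reaction's, -3.3 kcal/mol, lies just at the first of these two tenths.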